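`CO[C:8](=O)[C@:2]1(C)[CH:5]=[CH:4][CH:7]=[C:6]1C>>CO[C:8](=O)[C@H:5]1[C:2](C)=[C:6](C)[CH:7]=[CH:4]1`

`CO[C:8](=O)[C@@:2]1(C)[CH:5]=[CH:4][CH:7]=[C:6]1OC(C)C>>CO[C:8](=O)[C@@H:5]1[C:2](C)=[C:6](OC(C)C)[CH:7]=[CH:4]1`

One class holds both reactions shown: taken from left to right as drawn, either one is a [1,5]-sigmatropic shift of an acyl group around a cyclopentadiene ring.

The single change between the two structures is the group on C6: the methyl member carries a methyl group there, and the isopropoxy member carries an isopropoxy group, joined to C6 through its oxygen. On the left-hand side of each reaction stands a five-membered carbon ring of C2, C5, C4, C7 and C6, with double bonds at C5-C4 and C7-C6. C2 is the ring carbon with no double bond; it holds a methyl group and the ester group, whose carbonyl carbon is C8. On the right-hand side the ester group sits on C5, and C2 is a ring carbon with a double bond. The new bond is C8-C5, and C8-C2 is gone. In the ring, C2-C6 rises to a double bond, C4-C7 rises to a double bond, C5-C4 drops to a single bond, and C7-C6 drops to a single bond. The changed group is on C6 on both sides. C6 is itself an atom whose ring bonds change, at C2-C6 and C7-C6. It stands next to C2, the ring end of the bond that breaks, and C2 lies between it and C5, the ring end of the bond that forms.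

For both members the reaction energy is taken between the reactant and the product, each at its lowest located minimum, right-hand side less left-hand side; the same structures, optimised at B3LYP-D3(BJ)/def2-SVP, are used for both kinds of energy, and the harmonic frequencies come from that level; the level B3LYP-D3(BJ)/def2-SVP and the gas phase are common to the four reaction energies; reaction energies are ranked with their signs, the more negative being the lower, and not ranked at 1.0 kcal/mol or less apart; zero-point correction means adding, for each molecule, the energy that its harmonic vibrations keep at absolute zero. For the reaction energy in electronic energy the calculation returns -2.3 kcal/mol for the methyl member and -0.2 kcal/mol for the isopropoxy member: the methyl member is lower in reaction energy by 2.1 kcal/mol. In the zero-point-corrected energy, -2.7 kcal/mol is computed as the reaction energy of the methyl member, -0.6 kcal/mol as that of the isopropoxy member; the difference comes to 2.1 kcal/mol, and the lower value belongs to the methyl member. Subtracting the methyl member's reaction energy from the isopropoxy member's gives the energy of a formal exchange: the isopropoxy member's reaction forwards, the methyl member's backwards. The methyl member's reaction energy shifts by -0.4 kcal/mol between electronic energy and the zero-point-corrected energy; the isopropoxy member's shifts by -0.4 kcal/mol; the difference is +2.1 kcal/mol both times: unchanged to the tenth. Within the class (126 counted pairs from 121 reactions), the median shift of a reaction energy is 0.2 kcal/mol in size, the median change of a difference 0.1 kcal/mol; eight in ten differences change by 0.2 kcal/mol or less; a lower member is named in electronic energy in 60 pairs; in the zero-point-corrected energy that member stays lower in 56, gives way in none, and the call is too close in 4; that count includes this pair. If a further pair from the class is to be judged, no correction is applied: the difference in electronic energy is taken over in the zero-point-corrected energy, and eight times out of ten that misses by 0.2 kcal/mol or less; the lower member stays the lower in 56 of 60 pairs that can be ranked; the 0.1 kcal/mol of a difference compares with 0.2 kcal/mol for a reaction energy on its own: at least double; agreement between the two settings is counted; the accuracy of the harmonic treatment is a separate matter. In this pair the difference is the same to the tenth at both settings, within the rule's 0.2 kcal/mol; in electronic energy as in the zero-point-corrected energy, the lower reaction energy belongs to the methyl member.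

How often such an estimate holds was counted on some computed cases of the class; for further cases it may hold less often.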